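`C[S@@:6](=[O:2])[CH2:4][CH2:9]c1ccco1`

Sulfur S6 carries three groups as drawn, a methyl group, the oxygen O2 and the methylene carbon C4, and C4 is bonded to C9, the carbon that bears the furan ring: `C[S@@:6](=[O:2])[CH2:4][CH2:9]c1ccco1>>C[S:6][OH:2].c1coc([CH:9]=[CH2:4])c1`. The step drawn here, read from left to right, is a sulfoxide syn elimination. The single reactant, `C[S@@:6](=[O:2])[CH2:4][CH2:9]c1ccco1`, is a methyl sulfoxide drawn with a defined configuration at sulfur. Between sulfur and the furan ring runs a chain of two carbons, C4 on the sulfur side and C9 on the ring side, and each of them bears two hydrogens. One of the two on C9 is called H9 here. The furan ring is a five-membered ring of four carbons and one oxygen; it is attached to C9 through a carbon adjacent to the ring oxygen. No atom of that ring carries a label, and none of its bonds stands among those that change. The methyl group on sulfur is likewise unlabelled and remains on sulfur. The named atoms make up one unbroken chain, from O2 through S6, C4 and C9 to H9, with an oxygen at one end and a hydrogen at the other. Two bonds break, H9-C9 and C4-S6, and one bond forms, H9-O2, which joins the two ends of that chain; C9-C4 rises to a double bond, and S6-O2 drops to a single bond. Two products result. In `C[S:6][OH:2]`, S6 bears the methyl group and a hydroxyl group made of O2 and the former H9, and the stereocentre drawn at sulfur is gone. In `[CH2:4]=[CH:9]c1ccco1`, the furan ring bears a vinyl group, whose methylene end is C4. Both barriers count from the reactant at its lowest located minimum, at B3LYP-D3(BJ)/def2-SVP, with geometries and harmonic frequencies of that level, as an ideal gas at 298.15 K and 1 atm; in this class one molecule passes through the saddle point. A Gibbs free energy of activation adds to the electronic barrier the changes in zero-point energy, thermal enthalpy and, times minus the temperature, entropy. The barrier goes from 19.3 kcal/mol in electronic energy to 16.5 kcal/mol in free energy: by -2.8 kcal/mol. Four in five of 66 counted reactions of the class show a correction from -4.8 kcal/mol to -3.1 kcal/mol, median -4.0 kcal/mol; here it lies over that range. Taking 4.0 kcal/mol off the electronic barrier of each of these reactions gave the one in free energy to within 0.9 kcal/mol in at least four cases in five: the margin to keep. For this reaction the median correction gives 15.3 kcal/mol, the computed barrier 16.5 kcal/mol: a gap of 1.2 kcal/mol, outside the margin. A basis as small as def2-SVP describes oxidised sulfur poorly. With the geometries unchanged, a better level, ωB97M-V/def2-TZVP, gives this step an electronic barrier of 32.0 kcal/mol.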